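The ring of atoms in which the bonds change, at the saddle point of `C=[CH:1][C:7](=C)[CH:8](N)[CH:2]=[CH2:5]>>C=[C:1]=[C:7]=C.N/[CH:8]=[CH:2]\[CH3:5]`, has six members: H1, C1, C7, C8, C2 and C5. The steps of one class all share one pattern of changing bonds between the same elements; in this step a carbon-hydrogen bond forms, a carbon-carbon bond breaks, a carbon-hydrogen bond breaks, two carbon-carbon single bonds become double bonds and a carbon-carbon double bond becomes a single bond; the members are steps that start from one molecule, taken from two public data sets and computed anew. Of a structure only the changing bonds, and which of them have an atom in common, decide on membership; 10 non-hydrogen atoms is the largest member's size. Now the reactant, `C=[CH:1][C:7](=C)[CH:8](N)[CH:2]=[CH2:5]`, an open-chain molecule with no ring as drawn. C7 carries a methylene end by a double bond and is joined by single bonds to C1 and C8. C1 bears H1 and a second methylene end by a double bond, which makes a diene unit: two double bonds on either side of the C1-C7 single bond. C8 is a saturated carbon bearing one hydrogen, the amino group and a vinyl group made of C2 and C5, with C2 bearing one hydrogen and C5 a methylene end. In the step, H1-C1 breaks and the new C5-H1 bond forms. C8-C7 breaks as well, and the one molecule becomes two. C1-C7 rises to a double bond, C8-C2 rises to a double bond, and C5-C2 drops to a single bond. One product, `C=[C:1]=[C:7]=C`, is butatriene, with C1 and C7 as its two inner carbons and no hydrogen on either. The other, `[CH3:5]/[CH:2]=[CH:8]\N`, is an enamine: the new double bond runs from C8 to C2, and C5 is now a methyl group that holds the former H1, drawn cis to the amino group. B3LYP-D3(BJ)/def2-SVP for energies, geometries and harmonic frequencies alike, an ideal gas at 298.15 K and 1 atm; in this class one molecule passes through the saddle point, and barriers count from the minimum at the reactant end of the path. A Gibbs free energy of activation adds to the electronic barrier the changes in zero-point energy, thermal enthalpy and, times minus the temperature, entropy. In free energy the barrier of this step reads 62.6 kcal/mol, in electronic energy 67.4 kcal/mol: they differ by the correction, -4.8 kcal/mol. Four in five of 41 counted steps of the class show a correction from -5.4 kcal/mol to -2.7 kcal/mol, median -3.9 kcal/mol; this step's correction lies inside that range. On a further step of the class take 3.9 kcal/mol off the electronic barrier and keep a margin of 1.5 kcal/mol: that held in at least four of five counted steps. The rule's answer for this step is 63.5 kcal/mol, the calculated barrier 62.6 kcal/mol; they part by 0.9 kcal/mol: inside the margin. B3LYP-D3(BJ)/def2-SVP puts this step's electronic barrier too low: on the same geometries ωB97M-V/def2-TZVP gives 77.5 kcal/mol.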